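`N1[C@H](CN(C)C([C@H]2N(C=Nc3c2[cH:4][c:6]([c:1](c3)[CH3:2])-[c:9]2[c:10](ccc(O)[cH:3]2)[F:7])c2cc(C)cc(c2)Cl)=O)CCC1`

The part that moves is the C6-C9 bond, which joins the fused benzene ring to the phenyl ring bearing the hydroxyl and the fluorine: `N1[C@H](CN(C)C([C@H]2N(C=Nc3c2[cH:4][c:6]([c:1](c3)[CH3:2])-[c:9]2[c:10](ccc(O)[cH:3]2)[F:7])c2cc(C)cc(c2)Cl)=O)CCC1`

No bond forms or breaks: this is a rotation about the bond linking two aromatic rings, by way of the flat form. Keep the ring labels straight: C1 and C4 flank C6 on the fused ring, while C3 and C10 flank C9 on the phenyl ring. Of the four atoms beside the axis, C4 bears a hydrogen, C1 bears a methyl group, C3 bears a hydrogen and C10 bears a fluorine. The hydroxyl sits on the carbon after C3. The fused benzene ring shares an edge with a six-membered ring holding two nitrogens, and that ring carries a chloro-methyl phenyl group and an amide side chain ending in a five-membered ring. Behind the structures and energies stands OrbMol v2, which is a neural network potential.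

Working from the drawing alone, the forecaster weighed both ways the rings could pass and took this route as the easier, with the larger groups on opposite edges, the methyl meeting H3, H4 meeting the fluorine, and the far worse methyl-against-fluorine contact avoided. The forecaster put most of the cost on the methyl pressing against H3, counting in the lost relief of the ordinary clash between ortho hydrogens. Fluorine against H4 looked mild, since fluorine is small and that contact might even carry a touch of electrostatic attraction. Conjugation gained in the flat form was taken to pay back a little of the cost, and the rings were allowed to splay and bend. The hydroxyl, meta to C9, and the remote dihydropyrimidine ring with its amide side chain were set aside, apart from some mild buttressing of the methyl, which the forecaster was mistaken to count, since these groups sit beside H3 and H4, not beside the methyl. For the start, the forecaster reasoned that the methyl and fluorine together should hold the rings well twisted but short of perpendicular.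

Now the calculation, beginning with the torsion. The twist about C6-C9 is about 60° in the first minimum, 0° at the saddle point and about 55° in the second minimum. At the transition state C1 faces C3 and C4 faces C10. At the saddle point the torsion angle C1-C6-C9-C10 comes to 179°. The guess for the twist at the start, 62°, lay about 2° too wide.

Next come the contacts, the pairs to check against the forecaster's reasoning. Where C1 passes C3, H2···H3 closes to 1.92 Å in the transition structure. Where C4 passes C10, H4···F7 closes to 1.91 Å in the transition state.

Then the frame itself, bond first and angle after. C6-C9 is 1.49 Å in the first minimum, 1.50 Å in the transition structure and 1.49 Å in the second minimum. The angle C6-C9-C10 is 122° in the first minimum, 125° at the saddle and 122° in the second minimum.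

Energy comes last in my notes. Gas-phase electronic energy is meant, measured from the starting minimum. The calculation lands on a climb of 9.9 kcal/mol to the saddle point. One initial conformer stands behind the barrier. The guess for the barrier, 8.5 kcal/mol, turned out 1.4 kcal/mol too low. The potential mimics ωB97M-V/def2-TZVPD. The end minus the start is 0.1 kcal/mol, too little to call one the lower. Only this passage was computed, not the one that brings C1 past C10.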